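Let us begin with what the forecaster could see, and what it could not. It had the two structures, the bonds that change, the level and the medium, and we put the same drawing on the board: `C[C:3]([O:8][C@@H:2](C(F)F)[CH:1]=[CH2:9])=[NH:4]>>C[C:3](=[O:8])[NH:4][CH2:9]/[CH:1]=[CH:2]/C(F)F`. It had no number from the calculation, no energy and no distance. As drawn, from left to right, this step is a [3,3]-sigmatropic rearrangement of an allylic imidate to an amide (the Overman type).

Now we read the drawing. On the left, C3 carries the methyl group, is double-bonded to N4 and single-bonded to O8. O8 is bonded to C2, which bears the difluoromethyl group and C1, and C1 is double-bonded to the end carbon C9. On the right, N4 is bonded to C9, and the double bond stands between C1 and C2. So N4-C9 forms and O8-C2 breaks. Along with them, C3-O8 rises to a double bond, N4-C3 drops to a single bond, C2-C1 rises to a double bond and C1-C9 drops to a single bond.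

What would somebody standing here with only this drawing say? The forecaster reasoned that a new carbon-oxygen double bond and an amide should make the step strongly exothermic. It expected a transition state that would resemble the reactant, an early one. The forecaster pictured a forming N4-C9 bond that would still be fairly long. It expected a breaking O8-C2 bond not yet greatly stretched. The forecaster thought the breaking bond would leave some positive charge on C2. It argued that the difluoromethyl group should disfavor that charge and should raise the barrier slightly. From this reasoning it guessed a barrier and a length for each of the two bonds.

Now we go to the calculation, one item at a time. Unless something else is named, barriers are counted from the minimum at the reactant end of the path and given in electronic energy, in the gas phase, at ωB97M-V/def2-TZVP//B3LYP-D3(BJ)/def2-SVP. The climb to the saddle point comes out as a 41.8 kcal/mol barrier in electronic energy above the minimum at the reactant end of the path at ωB97M-V/def2-TZVP//B3LYP-D3(BJ)/def2-SVP in the gas phase. The blind forecast of 29.0 kcal/mol for the barrier in electronic energy above the minimum at the reactant end of the path at ωB97M-V/def2-TZVP//B3LYP-D3(BJ)/def2-SVP in the gas phase came out 12.8 kcal/mol too low. The step as a whole carries a -16.9 kcal/mol reaction energy in electronic energy between the minima at the two ends of the path at ωB97M-V/def2-TZVP//B3LYP-D3(BJ)/def2-SVP in the gas phase.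

At the saddle point the reacting atoms form a ring of six atoms, and its shape is a chair. For the forming bond the optimised structures give N4-C9 measuring 1.44 Å at the product end of the path and N4-C9 measuring 2.15 Å at the transition state. The forecast of 2.10 Å for N4-C9 came out 0.05 Å too short, which counts as a hit. The breaking bond shows O8-C2 measuring 1.44 Å at the reactant end of the path and O8-C2 measuring 1.89 Å at the transition state. The forecast of 1.95 Å for O8-C2 came out 0.06 Å too long, which counts as a hit.

We need one convention before we go on: by bond order is meant the Wiberg bond order in the IAO basis, by charge the IAO charge, at B3LYP-D3(BJ)/def2-SVP. Around the ring, O8 carries -0.35 e on O8 at the reactant end of the path, beside -0.46 e on O8 at the transition state. On C9 we find -0.26 e on C9 at the reactant end of the path, beside -0.14 e on C9 at the transition state. N4 has -0.51 e on N4 at the reactant end of the path, beside -0.45 e on N4 at the transition state.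

The two bonds we started from show a bond order of 0.34 for N4-C9 and a bond order of 0.43 for O8-C2. Next to them stand a bond order of 1.31 for C3-O8 and a bond order of 1.36 for C2-C1. Across the ring we read a bond order of 1.56 for N4-C3 and a bond order of 1.51 for C1-C9.

How far have the bonds come? Along the path the bonds change in one stage. N4-C9 stands at 33% of its change in bond order at the transition state. O8-C2 stands at 52% of its change in bond order. The two forming and breaking bonds have made 43% of their change in bond order on average. The blind forecast that the transition state would be early does not hold: the saddle point is central.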